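Look at the reaction as drawn, and at the groups on its reacting atoms: `CO[c:9]1[cH:4][cH:8][cH:1]c(=O)[o:5]1.CC(=O)[C:2]#[CH:3]>>CO[C@@:9]12[CH:4]=[CH:8][C@@H:1](C(=O)[O:5]1)[CH:3]=[C:2]2C(C)=O`. As drawn, from left to right, this step is a Diels-Alder reaction of a 2-pyrone with an alkyne. What sits at the two reacting carbons of the pyrone `CO[c:9]1[cH:4][cH:8][cH:1]c(=O)[o:5]1`? C9 carries the methoxy group and is bonded to the ring oxygen O5, while C1 carries a hydrogen and stands next to the ring carbonyl carbon. And the alkyne `[CH:3]#[C:2]C(C)=O`? C2 bears the acetyl group, and C3, its terminal carbon, bears a hydrogen. Which bonds change? Two bonds form: C1-C3 and C9-C2. C3-C2, a triple bond in the alkyne, is drawn double in the product. In the pyrone ring, C4-C9 and C1-C8 each drop to a single bond, and C8-C4 rises to a double bond. What do you get in `CO[C@:9]12[CH:4]=[CH:8][C@H:1]([CH:3]=[C:2]1C(C)=O)C(=O)[O:5]2`? C9 is now bonded to the methoxy oxygen, O5, C4 and C2, and C1 to its hydrogen, C8, C3 and the carbonyl carbon. A ring of six carbons, C9, C4, C8, C1, C3 and C2, is bridged across C9 and C1 by O5 and that carbonyl carbon. The structures are the gas-phase ones throughout, and a solvent model is laid on them in single-point calculations; every barrier is taken from the separated molecules; one level serves throughout, B3LYP-D3(BJ)/def2-SVP, and the energies are electronic. This step's barrier stands at 10.4 kcal/mol in the gas phase and at 11.5 kcal/mol in a conductor-like polarizable continuum model of toluene: a change of +1.1 kcal/mol. Across the 389 steps counted in this class, the shift of the barrier has +0.7 kcal/mol as its median and +0.3 kcal/mol to +1.2 kcal/mol as the span of eight in ten; this step, itself counted, lies within that span. With a further step of the class in view, the barrier in the conductor-like model of toluene is estimated as the one in the gas phase plus 0.7 kcal/mol, the margin being 0.5 kcal/mol (so far does the span reach from its median); that margin is on the change of medium alone; with 0.5 kcal/mol of margin on 0.7 kcal/mol, eight cases of ten share the sign of the shift, while its size runs from +0.3 kcal/mol to +1.2 kcal/mol. Worked through for this step, 10.4 kcal/mol plus 0.7 kcal/mol equals 11.1 kcal/mol; computed in the conductor-like model of toluene, the barrier is 11.5 kcal/mol, so that 0.4 kcal/mol lies between the two, inside the margin; without the 0.7 kcal/mol of the rule the gap is 1.1 kcal/mol.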